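A: Here is the problem. Take the rearrangement `[H]/N=[C:7](/C)[O:2]/[CH:5]=[CH:8]\C>>[H]/N=[C:7](/C)[C@H:8](C)[CH:5]=[O:2]`, in which one molecule gives one molecule. How high is the barrier, and how long are C7-O2 and C8-C7 at the transition state? The convention is this: barriers are counted from the reactant as the data set optimised it on its own; unless something else is named they are given in electronic energy, in the gas phase, at B3LYP-D3/TZVP. The RGD1 data set gives the energies, at B3LYP-D3/TZVP; ours, on the set's geometries, are the bond orders and charges, at B3LYP-D3(BJ)/def2-SVP; the set assigned the saddle point to this reaction with a trained classifier, and it reports no path followed from it at a DFT level. The data set lists this step in the opposite direction: the side told here as the reactant is the one that it lists as the product, and the barrier told here is counted from the data set's own energies of the saddle point and of that side.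

B: Begin with the drawn structures. What is bonded to what in the reactant?

A: C7 is the imine carbon. It carries a methyl group, the double bond to nitrogen and a single bond to O2. O2 is bonded to C5, and C5 is double-bonded to C8, which bears the other methyl group. In the product C7 keeps its nitrogen and its methyl group and sits on C8, while C5 and O2 make up an aldehyde group.

B: So which bonds change?

A: C7-O2 breaks. C8-C7 forms. C8-C5 drops to a single bond, and C5-O2 rises to a double bond. The imidoyl carbon is exchanged between the two ends of a three-atom unit, O2, C5 and C8.

B: Then what kind of transition state is that?

A: Count the reacting atoms: C7, O2, C5 and C8. They form a ring of four atoms.

B: In such a ring, how close is C7 to each of its two partners at the saddle point?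

A: The calculation gives C7-O2 at 2.13 Å and C8-C7 at 2.58 Å at the transition state.

B: Lengths alone leave me asking how much bonding remains. Which measure do you use?

A: For that, the bond orders are of Wiberg's kind, in the IAO basis and the charges are IAO charges, at B3LYP-D3(BJ)/def2-SVP on the data set's geometries. The calculation gives a C7-O2 bond order of 0.20 at the transition state and a C8-C7 bond order of 0.15.

B: And as shares of each bond's own change?

A: On these shares: C7-O2 stands at 83% of its change in bond order, and C8-C7 stands at 14% of its change in bond order. At the transition state, C8-C7 is less advanced than C7-O2.

B: What of the three-atom unit between them?

A: The calculation finds a C8-C5 bond order of 1.42 at the transition state and a C5-O2 bond order of 1.24.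

B: With C7 held by its two partial bonds, where does the charge sit?

A: The calculation puts a charge of 0.36 e on C7, a charge of -0.58 e on O2 and a charge of -0.24 e on C8.

B: Where does the saddle point stand between the two sides?

A: Averaged, the two forming and breaking bonds have made 49% of their change in bond order on average, and the saddle point is central.

B: Now the main question. How high is the climb?

A: The calculation gives a barrier of 62.8 kcal/mol in electronic energy at B3LYP-D3/TZVP in the gas phase (above the reactant as the data set optimised it on its own).

B: How do the two sides compare in energy?

A: The calculation gives a -6.4 kcal/mol reaction energy in electronic energy at B3LYP-D3/TZVP in the gas phase (between the molecules of the two sides, each as the data set optimised it on its own).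

B: And the way back?

A: For the reverse reaction the calculation gives a reverse barrier in electronic energy at B3LYP-D3/TZVP in the gas phase (above the product as the data set optimised it on its own) that comes to 69.2 kcal/mol.

In short: a barrier of 62.8 kcal/mol in electronic energy at B3LYP-D3/TZVP in the gas phase (above the reactant as the data set optimised it on its own); C7-O2 at 2.13 Å and C8-C7 at 2.58 Å at the transition state.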